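`C[Si](C)(C)C[N:1]1[CH2:6][CH2:5][C:8]1=O`

On the ring nitrogen N1 of the reactant sits a trimethylsilylmethyl group, a methylene carbon bearing a silicon atom with three methyl groups, and on C8, bonded to N1, sits the carbonyl oxygen: `C[Si](C)(C)C[N:1]1[CH2:6][CH2:5][C:8]1=O>>C[Si](C)(C)C[N:1]=[C:8]=O.[CH2:6]=[CH2:5]`. As drawn, from left to right, this step is a [2+2] cycloreversion of a beta-lactam to an alkene and an isocyanate. The reactant, `C[Si](C)(C)C[N:1]1[CH2:6][CH2:5][C:8]1=O`, is one molecule with one ring of four atoms: N1, C6, C5 and C8. N1 has three partners: C8, C6 and the methylene carbon of its side group. C5 and C6 are ring methylene carbons, each with two hydrogens. C8 has no hydrogen, and its third partner is C5. The product side holds two molecules and no ring. Two bonds of the ring break: C5-C8 and C6-N1. C5-C6 rises to a double bond, and these two carbons make up ethylene, `C=C`. N1-C8 rises to a double bond as well. In the other product, the isocyanate `C[Si](C)(C)C[N:1]=[C:8]=O`, C8 stands between N1 and the oxygen with a double bond to each, and N1 has two partners in place of three. The energies are electronic, in the gas phase; one set of geometries, optimised at B3LYP-D3(BJ)/def2-SVP, serves both levels; reaction energies are differences between the separate, relaxed molecules of the two sides. For this step the calculation gives a reaction energy of 16.2 kcal/mol at B3LYP/def2-SVP and of 21.1 kcal/mol at B3LYP-D3(BJ)/def2-SVP; that is a shift of +4.9 kcal/mol. Among the 46 steps counted for this class, the same change of level shifts the reaction energy by +5.2 kcal/mol in the median, by +4.4 kcal/mol to +6.2 kcal/mol in eight of ten; this step, one of those counted, lies inside that span. Given a further step of the class, its reaction energy at B3LYP/def2-SVP plus 5.2 kcal/mol stands for the one at B3LYP-D3(BJ)/def2-SVP; the margin is 1.0 kcal/mol, as far as that span reaches from the median; it is the shift's spread that the margin measures: how near either level comes to the true value is another matter. Applied to this step, the rule turns 16.2 kcal/mol into 21.4 kcal/mol (plus 5.2 kcal/mol), against 21.1 kcal/mol at B3LYP-D3(BJ)/def2-SVP; the difference, 0.3 kcal/mol, is inside the margin.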